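Read the drawings before any numbers. Reaction one, labels on: `COC(=O)C[C:4]#[N+:8][S-:9].C[Se][CH:1]=[CH2:6]>>COC(=O)C[C:4]1=[N:8][S:9][CH2:6][C@H:1]1[Se]C`. Reaction two: `Clc1ccc([C:4]#[N+:8][S-:9])cc1.C[Se][CH:1]=[CH2:6]>>C[Se][C@@H:1]1[C:4](c2ccc(Cl)cc2)=[N:8][S:9][CH2:6]1`. The alkene is the same in both, `[CH2:6]=[CH:1][Se]C`, with the selenium group on C1 and a bare methylene end at C6. The other partner has the chain C4, N8, S9, with N8 in the middle and S9 at the open end.

The one change sits directly on C4, an atom that gains a bond. In `COC(=O)C[C:4]#[N+:8][S-:9]` C4 carries a (methoxycarbonyl)methyl group, with the ester carbon one methylene away from C4. In `[S-:9][N+:8]#[C:4]c1ccc(Cl)cc1` C4 carries a 4-chlorophenyl group, with a ring carbon joined straight to C4 and the chlorine para to that carbon. Two bonds form: C4-C1 and S9-C6. C1-C6 drops to a single bond, and C4-N8 drops from a triple to a double bond. The selenium group ends up on the ring carbon next to C4.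

The forecaster reasoned that the aryl ring would conjugate with the carbon-nitrogen triple bond and stabilise the reactant. It expected that conjugation to be partly lost as C4 bent away from linear on the way to the transition state. It also expected the flat ring to add some cost near the selenium group on C1. The forecaster thought the (methoxycarbonyl)methyl group would have no such conjugation to lose. It concluded that the (methoxycarbonyl)methyl member would have the lower barrier, and it guessed a size for the gap.

What follows is electronic energy at ωB97M-V/def2-TZVP on geometries from B3LYP-D3(BJ)/def2-SVP in the gas phase wherever nothing else is named, with each barrier counted from the separated molecules. On the order of the two members, the blind forecast that the (methoxycarbonyl)methyl member would have the lower barrier holds: the barrier in electronic energy above the separated molecules at ωB97M-V/def2-TZVP//B3LYP-D3(BJ)/def2-SVP in the gas phase for the (methoxycarbonyl)methyl member, 7.5 kcal/mol, is lower than that for the 4-chlorophenyl member, 8.9 kcal/mol. The blind forecast of 1.5 kcal/mol for the gap by which the (methoxycarbonyl)methyl member would lie below the other, both barriers taken in electronic energy above the separated molecules at ωB97M-V/def2-TZVP//B3LYP-D3(BJ)/def2-SVP in the gas phase, came out 0.1 kcal/mol too large, which counts as a hit. In the calculation, the barrier in electronic energy above the separated molecules at ωB97M-V/def2-TZVP//B3LYP-D3(BJ)/def2-SVP in the gas phase of the (methoxycarbonyl)methyl member lies 1.4 kcal/mol below that of the 4-chlorophenyl member. For comparison, the barrier in electronic energy above the separated molecules at B3LYP-D3(BJ)/def2-SVP in the gas phase for the (methoxycarbonyl)methyl member, 2.0 kcal/mol, is lower than that for the 4-chlorophenyl member, 4.3 kcal/mol.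

Now the transition states, each member in turn. By bond order is meant the Wiberg bond order in the IAO basis, by charge the IAO charge, at B3LYP-D3(BJ)/def2-SVP. The bonds to ask about are C4-C1, on the atom that carries the group, and S9-C6, the other new bond. At the transition state of the (methoxycarbonyl)methyl member, S9-C6 and C4-C1 are about equally far along. S9-C6 and C4-C1 are about equally far along at the transition state of the 4-chlorophenyl member. Along the path, the transition state is early in both members. Set side by side, the two members are about the same in the share of its change in bond order that C4-C1 has made, the share of its change in bond order that S9-C6 has made, the charge on C4, the charge on C1 and the charge on C6, all at the transition state.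

At the end of the step, the reaction energy in electronic energy between the separate, relaxed molecules of the two sides at ωB97M-V/def2-TZVP//B3LYP-D3(BJ)/def2-SVP in the gas phase for the 4-chlorophenyl member, -53.7 kcal/mol, is higher than that for the (methoxycarbonyl)methyl member, -56.8 kcal/mol. The atom left to look at is S9, where the charge on S9 at the transition state of the 4-chlorophenyl member, 0.05 e, is more positive than that at the transition state of the (methoxycarbonyl)methyl member, 0.01 e.

Does the barrier in this pair go with the charge on S9?

In this pair the lower barrier in electronic energy above the separated molecules at ωB97M-V/def2-TZVP//B3LYP-D3(BJ)/def2-SVP in the gas phase goes with the less positive charge on S9 at the transition state.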